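`N#CC[N:9]=[N+:6]=[N-:3].COB(OC)[CH:7]=[CH2:8]`

Five atoms make up the ring in which everything happens here: N9, N6 and N3 from the azide, C7 and C8 from the alkene. The azide is `N#CC[N:9]=[N+:6]=[N-:3]`, with a cyanomethyl group on N9 and the formal negative charge drawn on the terminal N3. The alkene is `COB(OC)[CH:7]=[CH2:8]`, where C7 bears the dimethoxyboryl group and C8 is the free methylene end. The product, `COB(OC)[C@H:7]1[N:9](CC#N)[N:6]=[N:3][CH2:8]1`, is a five-membered ring holding three nitrogens and two carbons.

Reading the drawings side by side gives the list of changes. N9-C7 forms, which puts the substituted nitrogen next to the boron-bearing carbon. N3-C8 forms at the other end. C7-C8 drops to a single bond, and so does N9-N6. In the product the one double bond left inside the ring is drawn between N6 and N3.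

That leaves several things open which the drawings cannot tell. How high is the barrier? Where on the way does the top lie? How long are the two new bonds at a given point, and what has each become by the end of the path?

Two conventions are needed for what comes next. On energies: unless something else is named, an energy here is an electronic energy at B3LYP-D3(BJ)/def2-SVP in the gas phase, and a barrier is counted from the complex of the two partners. On bonding: by bond order is meant the Wiberg bond order in the IAO basis, by charge the IAO charge.

Now walk along the path from the reactant side. The things to watch in the molecule are the two gaps between the partners, nitrogen to carbon at each end of the azide, and the energy that goes with them. 27% into the stretch of the path in which the bonds change, the electronic energy at B3LYP-D3(BJ)/def2-SVP in the gas phase stands at 13.4 kcal/mol above the complex of the two partners; N9-C7 is 2.36 Å long (bond order 0.14), N3-C8 is 2.33 Å long (0.19).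

The next thing to ask about is the top of the path. What does it cost to get there? For this cycloaddition the calculation finds a barrier in electronic energy above the complex of the two partners at B3LYP-D3(BJ)/def2-SVP in the gas phase that comes to 15.8 kcal/mol. A single-point energy on the same geometries yields a barrier in electronic energy above the complex of the two partners at ωB97M-V/def2-TZVP//B3LYP-D3(BJ)/def2-SVP in the gas phase that comes to 20.8 kcal/mol. As for the position of that summit, the transition state comes at 45% of the stretch of the path in which the bonds change. By the criterion of bond change, judged by how far the bond changes have come, the transition state is early.

Do the changes come in separate episodes along the way? In the computed path, along the path the bonds change in one stage. For each of the two new bonds there is also a marker of its own progress: N9-C7 reaches half of its change at 61% of the stretch of the path in which the bonds change, and N3-C8 reaches half of its change at 53% of that stretch.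

What remains is the product end. Look once again at the same two nitrogen-carbon contacts, now as ring bonds, and at where the energy has arrived relative to the starting complex. 99% into the stretch of the path in which the bonds change, the electronic energy at B3LYP-D3(BJ)/def2-SVP in the gas phase stands at 13.7 kcal/mol below the complex of the two partners; N9-C7 is 1.62 Å long (bond order 0.86), N3-C8 is 1.52 Å long (0.96).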